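Let us start with what is drawn on the board, `[H]/N=C\[N:9](C)[O:8][CH:4]=C`. N9 carries three things: a methyl group, the carbon of a formamidine-type fragment that ends in an imine nitrogen with its hydrogen, and the oxygen O8. O8 in turn bears C4, which is one end of a vinyl group. In the product, `[H]/N=C\[N+:9](C)([O-:8])[CH:4]=C`, the vinyl group sits on N9, which now has four substituents and a formal positive charge, and O8 is left with only N9 as neighbour and a formal negative charge. Two bonds are involved. N9-C4 forms. C4-O8 breaks. N9 and O8 stay joined throughout, so C4 moves from one atom to its direct neighbour, and at the transition state the reacting atoms make a ring of three atoms.

What would one say from the structures alone? The forecaster reasoned that C4 has to slide along the nitrogen-oxygen bond through a bridged arrangement, bound in part to both heteroatoms. It reasoned that the lone pair on N9 is partly tied up in the formamidine fragment and would have to be freed to take the new bond. The forecaster thought that the carbon-oxygen bond must weaken before the nitrogen can reach the migrating carbon, so it expected the breaking to come ahead of the making. It expected all of this to happen in one continuous stage through one transition state. The forecaster judged that the charge-separated product would be poorly stabilised in the gas phase, so the transition state should come late and look like the product. From the awkward bridged geometry and the costly product it guessed a value for the barrier.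

Now we walk along the path. Two conventions before anything else: barriers are counted from the minimum at the reactant end of the path; unless something else is named they are given in electronic energy, in the gas phase, at B3LYP-D3(BJ)/def2-SVP. Also, the bond orders are of Wiberg's kind, in the IAO basis and the charges are IAO charges.

We look at the three reacting atoms near the start of the bond changes, asking where C4 stands relative to N9 and O8. In the calculation, 2% into the stretch of the path in which the bonds change, the electronic energy at B3LYP-D3(BJ)/def2-SVP in the gas phase stands at 25.7 kcal/mol above the minimum at the reactant end of the path; N9-C4 is 2.10 Å long (bond order 0.04), C4-O8 is 1.40 Å long (0.97).

Next we want the top of the path. The climb comes out as a 62.2 kcal/mol barrier in electronic energy above the minimum at the reactant end of the path at B3LYP-D3(BJ)/def2-SVP in the gas phase. Beside it, on the same geometries, we have a 58.6 kcal/mol barrier in electronic energy above the minimum at the reactant end of the path at ωB97M-V/def2-TZVP//B3LYP-D3(BJ)/def2-SVP in the gas phase. On the height, then: the blind forecast of 39.0 kcal/mol for the barrier in electronic energy above the minimum at the reactant end of the path at B3LYP-D3(BJ)/def2-SVP in the gas phase was 23.2 kcal/mol too low.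

Where along the bond changes does that top sit? The blind forecast that the transition state would be late holds: judged by how far the bond changes have come, the transition state is late.

How many stages does the path have? As to its shape, the forecast that the path would run in one stage holds: the path runs in one stage.

And the sequence of the two bonds? Here the forecast that C4-O8 would change before N9-C4 along the path stays open: the calculation does not settle it.

Finally we go to the product end of the stretch and look once again at the same triangle, now with C4 on the nitrogen side: 99% into the stretch of the path in which the bonds change, the electronic energy at B3LYP-D3(BJ)/def2-SVP in the gas phase stands at 47.9 kcal/mol above the minimum at the reactant end of the path; N9-C4 is 1.47 Å long (bond order 0.92), C4-O8 is 1.95 Å long (0.17).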